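What sits on the atoms that can react? In `COc1cc[n:1]cc1` the ring nitrogen N1 has two ring carbons beside it that carry only hydrogen, and a methoxy group stands on the ring carbon para to it. In `[CH2:3]1[O:7][O:5]1` C3 bears two hydrogens and is bonded to both O5 and O7, and O5 and O7 are bonded to each other. That partner is a three-membered ring. The change as drawn is `COc1cc[n:1]cc1.[CH2:3]1[O:7][O:5]1>>COc1cc[n+:1]([O-:7])cc1.[CH2:3]=[O:5]`. N1-O7 forms, O7-O5 breaks and O7-C3 breaks, while O5-C3 rises to a double bond.

As drawn, from left to right, this step is an oxidation of a pyridine at nitrogen to its N-oxide by a dioxirane.

From these structures the forecaster reasoned that the nitrogen lone pair would attack the dioxirane oxygen. It thought the methoxy group would deliver electron density to the nitrogen and make the lone pair more available. The forecaster judged the weak oxygen-oxygen bond to make the ring a strong electrophile. Both effects should push the barrier down. For the whole step, the forecaster expected a weak oxygen-oxygen bond and a ring to be traded for a strong carbon-oxygen double bond and a dative nitrogen-oxygen bond. It expected that trade to make the step strongly exothermic.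

What has to be known before any height can be quoted? The starting point, the kind of energy and the method all have to be named. Here the level is ωB97M-V/def2-TZVP//B3LYP-D3(BJ)/def2-SVP in the gas phase, energies are told in electronic energy and a barrier is measured from the separated molecules, save where something else is named. On that footing the calculation arrives at a barrier that comes to 19.4 kcal/mol in electronic energy above the separated molecules at ωB97M-V/def2-TZVP//B3LYP-D3(BJ)/def2-SVP in the gas phase. As to the height of the climb, the blind forecast of 8.0 kcal/mol for the barrier in electronic energy above the separated molecules at ωB97M-V/def2-TZVP//B3LYP-D3(BJ)/def2-SVP in the gas phase turned out 11.4 kcal/mol too low.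

Does the height depend on the kind of energy? The first correction brings a barrier that comes to 19.4 kcal/mol in electronic energy with zero-point energy above the separated molecules at ωB97M-V/def2-TZVP//B3LYP-D3(BJ)/def2-SVP in the gas phase.

The enthalpy of activation is the heat content of the saddle point minus that of the separated molecules, with vibrational and thermal terms included. The calculation assigns it a barrier that comes to 19.3 kcal/mol in enthalpy above the separated molecules at ωB97M-V/def2-TZVP//B3LYP-D3(BJ)/def2-SVP in the gas phase.

And the free energy? Its harmonic form yields a barrier that comes to 29.6 kcal/mol in free energy (harmonic, 1 atm) above the separated molecules at ωB97M-V/def2-TZVP//B3LYP-D3(BJ)/def2-SVP in the gas phase. How are the low modes handled? The treatment after Grimme yields a barrier that comes to 30.6 kcal/mol in free energy (low modes after Grimme, 1 atm) above the separated molecules at ωB97M-V/def2-TZVP//B3LYP-D3(BJ)/def2-SVP in the gas phase.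

What of the standard state? The two treatments then stand at a barrier that comes to 27.7 kcal/mol in free energy (harmonic, 1 M) above the separated molecules at ωB97M-V/def2-TZVP//B3LYP-D3(BJ)/def2-SVP in the gas phase and a barrier that comes to 28.7 kcal/mol in free energy (low modes after Grimme, 1 M) above the separated molecules at ωB97M-V/def2-TZVP//B3LYP-D3(BJ)/def2-SVP in the gas phase.

What happens when the structures stay put and only the method changes? Keeping the structures of the saddle point and of the minima on both sides as B3LYP-D3(BJ)/def2-SVP gave them, the barrier in electronic energy above the separated molecules in the gas phase is 8.8 kcal/mol at B3LYP-D3(BJ)/def2-SVP, 9.0 kcal/mol at B3LYP-D3(BJ)/6-31G(d), 20.1 kcal/mol at M06-2X/6-311+G(d,p), 12.5 kcal/mol at PBE0-D3(BJ)/def2-SVP and 19.4 kcal/mol at ωB97M-V/def2-TZVP.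

Where does the step lead? The path ends with a -23.7 kcal/mol reaction energy in electronic energy between the minima at the two ends of the path at ωB97M-V/def2-TZVP//B3LYP-D3(BJ)/def2-SVP in the gas phase. The free molecules show a -24.5 kcal/mol reaction energy in electronic energy between the separate, relaxed molecules of the two sides at ωB97M-V/def2-TZVP//B3LYP-D3(BJ)/def2-SVP in the gas phase. The blind forecast of -63.0 kcal/mol for the reaction energy in electronic energy between the separate, relaxed molecules of the two sides at ωB97M-V/def2-TZVP//B3LYP-D3(BJ)/def2-SVP in the gas phase turned out 38.5 kcal/mol too low.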